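The question is which bonds have to be made and which have to change in the step `C[CH:6]=[N+:1]=[N-:3].CC(=O)[C:9]1=[CH:7]C(=O)C=CC1=O>>CC(=O)[C@@:9]12C(=O)C=CC(=O)[C@@H:7]1[C@H:6](C)[N:1]=[N:3]2`, and how its barrier stands among the steps of its class.

As drawn, from left to right, this step is a 1,3-dipolar cycloaddition of a diazo compound to an alkene.

Two bonds have to be made: C6-C7 forms and N3-C9 forms. No bond is lost outright. C6-N1 drops to a single bond, and C7-C9 drops to a single bond. N1-N3 is drawn as a double bond on both sides of the arrow.

The diazo compound is `C[CH:6]=[N+:1]=[N-:3]`. Its carbon C6 carries a methyl group and one hydrogen and is joined to N1, the central nitrogen, which has a formal positive charge. N3, the terminal nitrogen, has a formal negative charge.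

The alkene partner is `CC(=O)[C:9]1=[CH:7]C(=O)C=CC1=O`, a benzoquinone with an acetyl group. Its six-membered ring holds two ketone carbonyl groups and two carbon-carbon double bonds. The reacting double bond is C7-C9. C9 carries the acetyl group and is joined to a ring carbonyl carbon. C7 carries one hydrogen and is also joined to a ring carbonyl carbon. The other ring double bond bears no label and stands unchanged in the product.

The product is `CC(=O)[C@:9]12[N:3]=[N:1][C@@H:6](C)[C@H:7]1C(=O)C=CC2=O`. New in it is a five-membered ring of C6, C7, C9, N3 and N1, which shares C7-C9 with the six-membered ring. C9 now bears N3 beside the acetyl group, C7 bears C6 beside its hydrogen, and both nitrogens are free of formal charge. C6, C7 and C9 are stereocentres as drawn.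

The geometries come from B3LYP-D3(BJ)/def2-SVP; the barriers, electronic energies in the gas phase, count from the complex of the two partners.

From the separated molecules this step's barrier at B3LYP-D3(BJ)/def2-SVP reads -7.1 kcal/mol: the minus sign means that the saddle point lies below them; they first bind to a complex 12.6 kcal/mol below them, and from that complex the barriers here are counted.

The depth of the complex is no sharp number here: in a double-zeta basis close partners borrow each other's basis functions, and that lowers both the complex and the transition state by a few kcal/mol against the separated molecules.

+0.6 kcal/mol: by so much this step's barrier moves from B3LYP-D3(BJ)/def2-SVP, 5.5 kcal/mol, to B3LYP-D3(BJ)/def2-TZVP, 6.1 kcal/mol.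

Among the 674 steps of its class computed alike the median move is +1.0 kcal/mol; between +0.4 kcal/mol and +1.7 kcal/mol lie eight of ten: this step lies inside that span.

What to allow for on a next step of this class computed alike: 0.7 kcal/mol around the barrier at B3LYP-D3(BJ)/def2-SVP with the class's median added, as in eight of ten or more of these steps.

For this step too the sum came within the allowance: 6.5 kcal/mol, 0.4 kcal/mol from its barrier at B3LYP-D3(BJ)/def2-TZVP; taken as it is, the barrier at B3LYP-D3(BJ)/def2-SVP misses that at B3LYP-D3(BJ)/def2-TZVP by 0.6 kcal/mol; this step is itself among the 674 steps counted.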